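Which bonds have to be made and broken in `Cl/[CH:9]=[C:6](\c1ccccc1)[CH+:5][CH:8]=[CH2:7]>>Cl[C@H:9]1[CH2:7][CH+:8][CH:5]=[C:6]1c1ccccc1`, C7-C9 alone, or also C6-C9 and C7-C8?

The step drawn here, read from left to right, is a 4 pi electrocyclic ring closure of a pentadienyl cation.

C7-C9 is the one bond that forms. C6-C9 drops to a single bond, and C7-C8 drops to a single bond. Each of the two remains in place as a single link between its atoms, so nothing breaks.

What is the starting cation? It is an open chain of five carbons, running C7, C8, C5, C6, C9. C7 is a methylene end, doubly bonded to C8. C8 bears one hydrogen and is joined to C5. C5 bears one hydrogen and, as drawn, the formal positive charge. C6 is joined to C5, carries a phenyl group, and has its double bond to C9. C9 bears one hydrogen and a chlorine atom.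

What sits at the atoms that have to meet? The two ends of the chain are C7 and C9. C7 has two hydrogens and no substituent, and C9 has the chlorine. The phenyl group stands on C6, the neighbour of C9 in the chain.

What is new in the product? `Cl[C@H:9]1[CH2:7][CH+:8][CH:5]=[C:6]1c1ccccc1` holds a five-membered carbon ring, closed through C7-C9. C9 is now a saturated ring carbon with its hydrogen and chlorine, a stereocentre as drawn, and C7 is a methylene group of the ring. The formal positive charge is drawn on C8, and the one double bond of the ring joins C5 to C6, which keeps the phenyl group.

Both barriers are electronic energies in the gas phase, counted from the reactant at its lowest located minimum, on geometries from B3LYP-D3(BJ)/def2-SVP.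

At B3LYP-D3(BJ)/def2-SVP this step's barrier is 9.4 kcal/mol, at B3LYP-D3(BJ)/def2-TZVP 9.9 kcal/mol: a move by +0.5 kcal/mol.

The 188 steps of its class computed alike show 0.0 kcal/mol in the median for that change, eight of ten between -0.8 kcal/mol and +0.4 kcal/mol: this step lies over the upper end of that span.

A small median move, 0.0 kcal/mol: what counts on a next step of this class computed alike is the allowance, 0.8 kcal/mol around the barrier at B3LYP-D3(BJ)/def2-SVP with the median added: it held in eight of ten or more of these steps.

For this step too the sum came within the allowance: 9.4 kcal/mol, 0.5 kcal/mol from its barrier at B3LYP-D3(BJ)/def2-TZVP; the allowance is the longer of the span's two sides, so a step beyond the span's nearer end can still lie within the allowance; with nothing added the two barriers lie 0.5 kcal/mol apart; this step is one of the 188 steps counted.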